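A: The forecaster could see the drawn structures and the bonds that change, and it could see no number of the calculation. The reaction as drawn is `c1oc(/C=C\CNC(OC)=O)nc1C(OCc1cccc2c1c(Cl)cn2C[CH:9]=[CH2:5])=O.[O-:4][N+:6]#[C:1]c1ccc(cc1)F>>O(C(=O)c1coc(/C=C\CNC(OC)=O)n1)Cc1cccc2n(cc(c21)Cl)C[C@@H:9]1[O:4][N:6]=[C:1]([CH2:5]1)c1ccc(cc1)F`.

B: What class of step is that?

A: In kind, the step is a cycloaddition of a nitrile oxide to a terminal alkene.

B: What can be read off the structures themselves?

A: The substrate carries an allyl group on the indole nitrogen, and C5 is the terminal carbon of its alkene, joined to C9. The fluorophenyl nitrile oxide offers C1, N6 and O4. Two bonds form, C5-C1 and C9-O4, while C5-C9 becomes a single bond and the C1-N6 triple bond becomes a double bond. The product carries a new five-membered ring. The ester group and the chlorine on the indole appear unchanged on both sides.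

B: What did the forecaster reason about the height of the barrier?

A: The forecaster reasoned that the alkene would get little electronic push or pull. It reasoned that a small nitrile oxide on a simple alkene would give a reference value for the barrier. Then the forecaster reasoned that the large and polarizable substrate should bring that value down. It expected the aryl ring of the dipole to gain dispersion contact with the indole or the ester side chain at the saddle point.

B: And the two new bonds at the transition state?

A: The forecaster expected C5-C1 to be the shorter of the two. It reasoned that oxygen should bond at a greater distance. It also expected the substituted carbon C9 to be harder to approach.

B: Now the calculation. What energies does the step have?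

A: Values are gas-phase electronic energy, counted from the separate molecules. Behind both energies and geometries stands the neural network potential OrbMol v2. The potential imitates ωB97M-V with def2-TZVPD. Energies and geometries both carry a correction from a small network taught on similar steps at the potential's target DFT level. The overall step carries an energy of reaction of -57.0 kcal/mol between the separated, relaxed molecules of the two sides.

B: And the barrier?

A: The computation finds a 2.7 kcal/mol barrier. The blind forecast of 10.0 kcal/mol for the barrier turned out 7.3 kcal/mol too high. One initial conformer lies behind the barrier.

B: How do the bonds look at the saddle point?

A: Wiberg bond orders and charges are from GFN2-xTB. The transition state has C5-C1 with a bond order of 0.28 in the transition state and C9-O4 with a bond order of 0.21. It also has C5-C9 with a bond order of 1.67, C1-N6 with a bond order of 2.08 and N6-O4 with a bond order of 1.36.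

B: What do the new ring bonds measure in the product?

A: The ring shows C5-C1 measuring 1.51 Å at the path's end and C9-O4 measuring 1.44 Å in the path's last minimum.

B: Now the lengths at the transition state, one bond at a time.

A: The optimised structure shows a C5-C1 length of 2.14 Å at the saddle. The guess of 2.25 Å for C5-C1 turned out 0.11 Å too long.

B: And the carbon-oxygen bond?

A: The same structure shows C9-O4 of length 2.25 Å in the transition structure. The forecast of 2.42 Å for C9-O4 turned out 0.17 Å too long.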